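How does the phenyl ring get from oxygen to nitrogen in `C/[N:7]=[C:3](/[O:2][c:5]1ccccc1)C(F)(F)F`, and how high is the climb?

Start with what the drawing tells you. In `C/[N:7]=[C:3](/[O:2][c:5]1ccccc1)C(F)(F)F` the carbon C3 carries a trifluoromethyl group and has two further neighbours: N7, joined to it by a double bond, and O2, joined to it by a single bond. N7 carries a methyl group. O2 carries the phenyl ring, attached through the ring carbon C5. Now look at the product, `C[N:7]([C:3](=[O:2])C(F)(F)F)[c:5]1ccccc1`. There N7 carries the methyl group, C3 and the phenyl ring, and O2 is bound to C3 alone. So the ring has moved from O2 to N7. The C5-N7 bond forms and the C5-O2 bond breaks. O2-C3 rises to a double bond, and C3-N7 drops to a single bond.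

What would one expect from these structures alone? The forecaster pictured C5 bridging O2 and N7 at the transition state. It thought that the nitrogen lone pair would attack C5 and push the ring toward an anionic state. It reasoned that the ring would have to give up much of its delocalization there. The forecaster argued that the trifluoromethyl group would make N7 a weaker nucleophile. It also thought, mistakenly, that the same group would stabilize the developing carbonyl (trifluoromethyl destabilizes an adjacent carbonyl), and from this it concluded that the two effects would roughly balance. The forecaster reasoned that the nitrogen would have to engage C5 before the carbon-oxygen bond was willing to let go, so C5-N7 should run ahead of C5-O2. The transition state should sit roughly midway along the path. A bridged species should be no minimum here, so the forecaster expected a single concerted passage through one saddle point with no intermediate.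

Now to the path itself. What follows is electronic energy at B3LYP-D3(BJ)/def2-SVP in the gas phase wherever nothing else is named, with each barrier counted from the minimum at the reactant end of the path. By bond order is meant the Wiberg bond order in the IAO basis. The atom to watch on the way up is C5, with its two bonds to N7 and O2. At 49% of the stretch of the path in which the bonds change the electronic energy at B3LYP-D3(BJ)/def2-SVP in the gas phase is 43.6 kcal/mol above the minimum at the reactant end of the path, with C5-N7 at 1.92 Å (bond order 0.47), C5-O2 at 1.82 Å (0.47).

Where does the transition state lie? The transition state lies at 47% of the stretch of the path in which the bonds change. The blind forecast that the transition state would be central holds: judged by how far the bond changes have come, the transition state is central.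

How high is that saddle point? The calculation gives a 43.6 kcal/mol barrier in electronic energy above the minimum at the reactant end of the path at B3LYP-D3(BJ)/def2-SVP in the gas phase. Beside it stands a 45.2 kcal/mol barrier in electronic energy above the minimum at the reactant end of the path at ωB97M-V/def2-TZVP//B3LYP-D3(BJ)/def2-SVP in the gas phase. On the height, the blind forecast of 37.0 kcal/mol for the barrier in electronic energy above the minimum at the reactant end of the path at B3LYP-D3(BJ)/def2-SVP in the gas phase was 6.6 kcal/mol too low.

Do the two bonds on C5 change together or one after the other? C5-O2 and C5-N7 are about equally far along at the transition state. Along the path, C5-N7 reaches half of its change at 50% of the stretch of the path in which the bonds change, and C5-O2 reaches half of its change at 48% of that stretch. As to the sequence, the blind forecast that C5-N7 would change before C5-O2 along the path stays open: the calculation does not settle it.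

Now go on toward the product and look again at the two bonds on C5. At 100% of the stretch of the path in which the bonds change the electronic energy at B3LYP-D3(BJ)/def2-SVP in the gas phase is 6.1 kcal/mol above the minimum at the reactant end of the path, with C5-N7 at 1.54 Å (bond order 0.92), C5-O2 at 2.25 Å (0.04). Over the whole stretch, the blind forecast that the path would run in one stage holds: the path runs in one stage.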